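The question is this: in the step `CC[N:6](/[CH:8]=[N:5]/c1cccc([N+](=O)[O-])c1)[C:2](C)=O>>CC/[N:6]=[CH:8]/[N:5](c1cccc([N+](=O)[O-])c1)[C:2](C)=O`, what changes between which atoms, and how far does its barrier depend on which of two kinds of calculation is taken, set beside the other steps of its class?

Answer: C2-N5 has to be made and C2-N6 has to be broken. The step drawn here, read from left to right, is a 1,3-shift of an acyl group between the two nitrogens of an amidine.

The reactant has three groups on N6: an ethyl group, an acetyl group bonded through its carbonyl carbon C2, and the amidine carbon C8. C8 carries one hydrogen and is drawn with a double bond to N5. N5 has two neighbours in the reactant, C8 and a phenyl ring, and that ring bears a nitro group meta to N5. Neither nitrogen bears a hydrogen. C2 bears a methyl group and a carbonyl oxygen, and it is the atom that passes from one end of the chain N6, C8, N5 to the other.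

In the product, the new bond C2-N5 gives N5 the acetyl group, so that N5 bears three groups: the acetyl group, the phenyl ring and C8. N6-C8 rises to a double bond and C8-N5 drops to a single bond, and N6 now has only the ethyl group and C8 as neighbours.

Gas phase, electronic energies, barriers from the reactant at its lowest located minimum; the geometries come from B3LYP-D3(BJ)/def2-SVP. The barrier of this step: 39.2 kcal/mol at B3LYP/def2-SVP; 39.1 kcal/mol at B3LYP-D3(BJ)/def2-SVP; the move, -0.1 kcal/mol. Among the 86 steps of its class computed alike the median move is -0.2 kcal/mol; between -1.0 kcal/mol and +0.7 kcal/mol lie eight of ten: this step lies inside that span. The class's median move is small, -0.2 kcal/mol, so it is the allowance that counts; take what B3LYP/def2-SVP gives for the barrier of a next step computed alike, add the class's median, and the result estimates the B3LYP-D3(BJ)/def2-SVP barrier within an allowance of 0.9 kcal/mol: the sum lay that near in eight of ten or more of the steps counted. 0.1 kcal/mol is this step's miss with nothing added, 0.1 kcal/mol its miss with the median added (39.2 kcal/mol gives 39.0 kcal/mol, against 39.1 kcal/mol at B3LYP-D3(BJ)/def2-SVP); the second is within the allowance. The 86 steps counted do not include this step.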